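`C/[N+:7]([CH2-:4])=[CH:6]/C.c1cc(C[C:2]#[CH:9])co1`

Five atoms form the ring in which the bonds change: C4, N7, C6, C9 and C2. The step as drawn is `C/[N+:7]([CH2-:4])=[CH:6]/C.c1cc(C[C:2]#[CH:9])co1>>C[N:7]1[CH2:4][C:2](Cc2ccoc2)=[CH:9][C@H:6]1C`. As drawn, from left to right, this step is a 1,3-dipolar cycloaddition of an azomethine ylide to an alkyne.

In `C/[N+:7]([CH2-:4])=[CH:6]/C`, N7 carries a formal positive charge and a methyl group, and it is bonded to two further carbons. One is C4, a methylene end with a formal negative charge. The other is C6, joined to N7 by a double bond and carrying a hydrogen and a methyl group. In `c1cc(C[C:2]#[CH:9])co1`, C2 and C9 share a triple bond. C9 carries a hydrogen, and C2 carries a methylene link to the furan ring, which takes no part in the bonds that change. The labels say which carbon meets which: C4 goes to C2, the alkyne carbon with the substituent, and C6 goes to C9, the alkyne carbon with the hydrogen. Two bonds form, C6-C9 and C4-C2. C6-N7 drops to a single bond. In `C[N:7]1[CH2:4][C:2](Cc2ccoc2)=[CH:9][C@H:6]1C`, C9-C2 is drawn as a double bond inside a ring of one nitrogen and four carbons. C4 is a ring methylene between N7 and C2, C6 is drawn as a stereocentre, and the formal charges on N7 and C4 are gone.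

Energies and bond orders now come in. In what comes next, energies are given in electronic energy at B3LYP-D3(BJ)/def2-SVP in the gas phase and a barrier is counted from the complex of the two partners, unless something else is named. The bond orders are of Wiberg's kind, in the IAO basis and the charges are IAO charges.

Where on the path does the transition state lie? The transition state is reached at 27% of the stretch of the path in which the bonds change. The atoms to look at there are C6 and C9, and C4 and C2. 27% of the way along the stretch of the path in which the bonds change, the electronic energy at B3LYP-D3(BJ)/def2-SVP in the gas phase lies 5.6 kcal/mol above the complex of the two partners; C6-C9 measures 2.49 Å (bond order 0.21), C4-C2 measures 2.48 Å (0.22).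

How high is the barrier? The calculation finds a barrier of 5.6 kcal/mol at B3LYP-D3(BJ)/def2-SVP in the gas phase, in electronic energy, above the complex of the two partners. Beside it stands a barrier of 7.1 kcal/mol at ωB97M-V/def2-TZVP//B3LYP-D3(BJ)/def2-SVP in the gas phase, in electronic energy, above the complex of the two partners.

How far have the two forming bonds come at the transition state? The two forming bonds have made 20% of their change in bond order at the transition state, on average: by that measure (under 40% early, over 60% late) it is early; where it lies on the way, in per cent of the stretch, is another measure. Along the path the bonds change in one stage.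

What do C6-C9 and C4-C2 look like near the close of the stretch? 98% of the way along the stretch of the path in which the bonds change, the electronic energy at B3LYP-D3(BJ)/def2-SVP in the gas phase lies 62.4 kcal/mol below the complex of the two partners; C6-C9 measures 1.65 Å (bond order 0.94), C4-C2 measures 1.58 Å (0.96). At 98% of that stretch the path is not yet at its end: the energy there lies 15.4 kcal/mol above the minimum at the product end of the path. The step has a -77.8 kcal/mol reaction energy at B3LYP-D3(BJ)/def2-SVP in the gas phase, in electronic energy, between the minima at the two ends of the path.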